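Look at `CCOC(=O)[C@H:3]1[CH2:5][C:4](c2ccccc2)=[N:9]1` with me: the ester group sits on C3, which also keeps one hydrogen, the phenyl group sits on C4, and C5 is a methylene carbon between them. N9 is joined to C4 by a double bond and to C3 by a single bond. The ring as drawn has four members. Now read the whole step: `CCOC(=O)[C@H:3]1[CH2:5][C:4](c2ccccc2)=[N:9]1>>CCOC(=O)/[CH:3]=[N:9]/[C:4](c1ccccc1)=[CH2:5]`. What has to change? C5-C3 breaks. C5-C4 rises to a double bond, N9-C3 rises to a double bond, and C4-N9 drops to a single bond. The product is an open chain, with the ester group still on C3 and the phenyl group still on C4. The step drawn here, read from left to right, is a four-electron ring opening of a 1-azetine.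

Now you have questions to put. How high is the saddle point between these two structures? Does that height come as one number? From where do you count it, and what happens when you change the method on the same geometries? In the calculation the transition state has the ester carbonyl group s-trans to the forming N9-C3 double bond.

Before any energy, fix the convention: what follows is electronic energy at ωB97M-V/def2-TZVP on geometries from B3LYP-D3(BJ)/def2-SVP in the gas phase wherever nothing else is named, with each barrier counted from the reactant at its lowest located minimum. On that convention, the step has a barrier of 37.7 kcal/mol in electronic energy above the reactant at its lowest located minimum at ωB97M-V/def2-TZVP//B3LYP-D3(BJ)/def2-SVP in the gas phase.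

Where else can the count begin? The minimum at the reactant end of the path is a starting point of its own. Counted from there, the step has a barrier of 37.1 kcal/mol in electronic energy above the minimum at the reactant end of the path at ωB97M-V/def2-TZVP//B3LYP-D3(BJ)/def2-SVP in the gas phase.

Next, keep the structures and swap the method. On the geometries optimised at B3LYP-D3(BJ)/def2-SVP, the saddle point's and those of the minima on both sides, the barrier in electronic energy above the reactant at its lowest located minimum in the gas phase comes to 33.7 kcal/mol at B3LYP-D3(BJ)/def2-SVP, 34.0 kcal/mol at B3LYP-D3(BJ)/6-31G(d), 37.2 kcal/mol at PBE0-D3(BJ)/def2-SVP, 38.4 kcal/mol at ωB97X-D/def2-TZVP and 37.7 kcal/mol at ωB97M-V/def2-TZVP. What does each swap do, set against the method that made the geometries? Take them one by one. In electronic energy in the gas phase, the change from B3LYP-D3(BJ)/def2-SVP to B3LYP-D3(BJ)/6-31G(d)//B3LYP-D3(BJ)/def2-SVP moves the barrier, counted from the reactant at its lowest located minimum, by 0.2 kcal/mol, which counts as about the same. Next, in electronic energy in the gas phase, the change from B3LYP-D3(BJ)/def2-SVP to PBE0-D3(BJ)/def2-SVP//B3LYP-D3(BJ)/def2-SVP raises the barrier, counted from the reactant at its lowest located minimum, by 3.4 kcal/mol. Then, in electronic energy in the gas phase, the change from B3LYP-D3(BJ)/def2-SVP to ωB97X-D/def2-TZVP//B3LYP-D3(BJ)/def2-SVP raises the barrier, counted from the reactant at its lowest located minimum, by 4.7 kcal/mol.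

And where does the step lead you, once the chain has opened? You find a reaction energy in electronic energy between the minima at the two ends of the path at B3LYP-D3(BJ)/def2-SVP in the gas phase that comes to -1.9 kcal/mol. You also find a reaction energy in electronic energy between the minima at the two ends of the path at ωB97M-V/def2-TZVP//B3LYP-D3(BJ)/def2-SVP in the gas phase that comes to 2.6 kcal/mol.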